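`c1coc([C@H:6]2[CH:4]=[CH:9][CH2:5][N:3]=[N:1]2)n1`

Which of the bonds C6-N1, C5-N3, C6-C4, C9-C5, N3-N1 and C4-C9 have to be broken, and which change their order, in `c1coc([C@H:6]2[CH:4]=[CH:9][CH2:5][N:3]=[N:1]2)n1>>c1coc(/[CH:6]=[CH:4]/[CH:9]=[CH2:5])n1.[N:1]#[N:3]`?

As drawn, from left to right, this step is a retro-Diels-Alder loss of dinitrogen from a 3,6-dihydropyridazine to a diene.

What is the reactant? It holds a ring of six atoms, read round as C6, C4, C9, C5, N3, N1 and back to C6. N1 and N3 are joined by a double bond, C4 and C9 by a second double bond, and the remaining ring bonds are single.

What sits at the reacting atoms? C6 is the one ring atom with a substituent: besides N1 and C4 it bears one hydrogen and an oxazole ring, joined through the carbon that lies between the oxygen and the nitrogen of that oxazole. C6 is a stereocentre as drawn. C5 is a methylene group bonded to N3 and C9. C4 and C9 bear one hydrogen each, and N1 and N3 bear none.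

Which bonds are broken? C6-N1 and C5-N3 break, the two single bonds that tie the nitrogen pair to the carbon chain. No bond forms between atoms that were not joined already.

Which bonds change their order? C6-C4 rises to a double bond, and C9-C5 rises to a double bond. C4-C9 drops to a single bond. N3-N1 rises to a triple bond.

What is new in the products? The six-membered ring is gone. In its place stand dinitrogen and an open chain of four carbons, with the oxazole ring at its C6 end and a methylene end at C5. The oxazole ring and C9 are drawn trans across the C6-C4 double bond, and the stereocentre at C6 is gone.

In this class one molecule passes through the saddle point; level, geometries and harmonic frequencies: B3LYP-D3(BJ)/def2-SVP, gas phase; both barriers count from the reactant at its lowest located minimum.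

Zero-point energy is what a molecule's vibrations keep at absolute zero; a barrier takes in its change from starting point to saddle point.

In electronic energy 4.7 kcal/mol, with zero-point energy 3.0 kcal/mol: this reaction's correction comes to -1.7 kcal/mol.

Four in five of 337 counted reactions of the class show a correction from -2.0 kcal/mol to -1.6 kcal/mol, median -1.8 kcal/mol.

Taking 1.8 kcal/mol off the electronic barrier of each of these reactions gave the one with zero-point energy to within 0.2 kcal/mol in at least four cases in five: the margin to keep.

4.7 kcal/mol less 1.8 kcal/mol leaves 2.9 kcal/mol; computed: 3.0 kcal/mol; the gap, 0.1 kcal/mol, lies inside the margin.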